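We stand at the reactant end of the path, with every bond still as drawn on the left of this board: `CC(=O)[CH:5]=[N+:1]=[N-:3].CCC/[CH:2]=[CH:8]/C>>CCC[C@@H:2]1[C@H:5](C(C)=O)[N:1]=[N:3][C@H:8]1C`. The step drawn here, read from left to right, is a 1,3-dipolar cycloaddition of a diazo compound to an alkene.

Let us read the left side atom by atom. In the diazo compound `CC(=O)[CH:5]=[N+:1]=[N-:3]`, C5 carries one hydrogen and a carbonyl group whose carbon also bears a methyl group. C5 is double-bonded to N1, which has a formal positive charge, and N1 is double-bonded to N3, which has a formal negative charge. In the alkene `CCC/[CH:2]=[CH:8]/C`, C2 carries a propyl chain, C8 carries a methyl group, and the two groups stand trans across the double bond C2-C8.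

Now the right side. Two bonds form, C5-C2 and N3-C8, so C5, N1, N3, C8 and C2 close a ring of five atoms. C5-N1 drops to a single bond, and C2-C8 drops to a single bond. N1 and N3 stand in the ring joined by a double bond, and neither carries a formal charge any more. Each ring carbon keeps its group: the propyl chain on C2, the carbonyl group on C5, the methyl group on C8.

We need two conventions on the board. For the bonds, bond orders are Wiberg bond orders in the IAO basis. As to the energies, unless the sentence names something else, read every energy as electronic energy at B3LYP-D3(BJ)/def2-SVP in the gas phase and every barrier as measured from the complex of the two partners.

Our eyes go to C5 and C2, and to N3 and C8. 24% of the way along the stretch of the path in which the bonds change, the electronic energy at B3LYP-D3(BJ)/def2-SVP in the gas phase lies 19.8 kcal/mol above the complex of the two partners; C5-C2 measures 2.45 Å (bond order 0.16), N3-C8 measures 2.33 Å (0.17).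

Where along this stretch does the transition state lie? 42% of the stretch of the path in which the bonds change lies before the transition state. How high does it stand? The calculation gives a barrier that comes to 22.8 kcal/mol in electronic energy above the complex of the two partners at B3LYP-D3(BJ)/def2-SVP in the gas phase. Next to it stands a barrier that comes to 25.4 kcal/mol in electronic energy above the complex of the two partners at ωB97M-V/def2-TZVP//B3LYP-D3(BJ)/def2-SVP in the gas phase.

How far have the forming bonds gone at that point? The two forming bonds have made 36% of their change in bond order at the transition state, on average: by that measure (under 40% early, over 60% late) it is early; where it lies on the way, in per cent of the stretch, is another measure. Which of C5-C2 and N3-C8 has come further there? N3-C8 and C5-C2 are about equally far along at the transition state. And over the whole stretch, do the two change together or one after the other? Along the path C5-C2 and N3-C8 change together. At what point is each of them half changed? C5-C2 is half changed at 52% of the stretch of the path in which the bonds change, and N3-C8 is half changed at 52% of that stretch. Along the path the bonds change in one stage.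

We return to C5-C2 and N3-C8. 74% of the way along the stretch of the path in which the bonds change, the electronic energy at B3LYP-D3(BJ)/def2-SVP in the gas phase lies 9.8 kcal/mol above the complex of the two partners; C5-C2 measures 1.91 Å (bond order 0.76), N3-C8 measures 1.85 Å (0.74). The path goes on beyond the point at 74% of that stretch: the energy there is still 28.0 kcal/mol above the minimum at the product end of the path. The calculation finds a reaction energy of -18.2 kcal/mol in electronic energy between the minima at the two ends of the path at B3LYP-D3(BJ)/def2-SVP in the gas phase. On the same geometries the more reliable ωB97M-V/def2-TZVP gives this step a reaction energy of -26.5 kcal/mol.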